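Bonds to make and break, labels as drawn: `C[C:6]#[N+:3][N-:7]/[C:1](C)=[N:8]/c1ccc(Cl)cc1>>C[c:6]1[n:3][n:7][c:1](C)[n:8]1-c1ccc(Cl)cc1`. The step drawn here, read from left to right, is a ring closure of an N-imidoyl nitrile imine to a 4H-1,2,4-triazole. C6-N8 is the one new bond, and no bond breaks outright. The reactant is an open chain of five heavy atoms, with C6 and N8 at its two ends. C6 carries a methyl group and is triple-bonded to N3. N3 has the formal plus charge and a single bond to N7, which has the formal minus charge. N7 has a single bond to C1, and C1 carries the second methyl group and a double bond to N8. N8 bears the para-chlorophenyl group. Joining the chain ends gives a five-membered ring of C6, N3, N7, C1 and N8. In the drawn product, C6-N3 is a double bond, N7-C1 rises to a double bond, and C1-N8 drops to a single bond. N8 now has three single bonds, to C6, C1 and the aryl carbon, and the formal charges are gone. A solvent model enters by single points alone, on the geometries optimised in the gas phase; as its zero a barrier has the reactant at its lowest located minimum; every barrier here is an electronic energy at B3LYP-D3(BJ)/def2-SVP. For this step the calculation gives a barrier of 5.2 kcal/mol in the gas phase and of 5.7 kcal/mol in a conductor-like polarizable continuum model of toluene; that makes a shift of +0.5 kcal/mol. In the class as counted, 44 steps, eight of ten shifts lie from +0.2 kcal/mol to +0.8 kcal/mol, around a median of +0.5 kcal/mol; this step is one of the counted; it lies within that span. When a further step of the class is taken up, to get the barrier in the conductor-like model of toluene, add 0.5 kcal/mol to the one in the gas phase, plus or minus 0.3 kcal/mol, the span's greatest distance from the median; the margin tells how well the one medium's barrier can stand in for the other's, nothing on the continuum model's accuracy; at 0.3 kcal/mol the margin is over half of the median's 0.5 kcal/mol: the rule says which way the barrier shifts rather than how far. Put to this step, the rule gives 5.2 kcal/mol plus 0.5 kcal/mol, or 5.7 kcal/mol: to the tenth the barrier computed in the conductor-like model of toluene; had nothing been added, 0.5 kcal/mol would lie between the two.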